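Two bonds have to be made and one has to be broken in `[CH2:3]=[O+:2][O-:1].CC(C)[OH:9]>>CC(C)[O:9][CH2:3][O:2][OH:1]`: C3-O9 and O1-H9 are the new ones, and O9-H9 is the one that goes. The step drawn here, read from left to right, is a gas-phase addition of the O-H bond of a single water or alcohol molecule across a carbonyl oxide.

Take the left side apart. In `[CH2:3]=[O+:2][O-:1]`, the chain runs from C3 through O2 to O1. C3 is a methylene carbon with a double bond to O2, O2 carries the formal plus charge, and O1 at the end of the chain carries the formal minus charge. In `CC(C)[OH:9]`, O9 is the one oxygen; it holds H9 on one side and, on the other, a carbon that bears two methyl groups. On the right side, in `CC(C)[O:9][CH2:3][O:2][OH:1]`, those two molecules have become one. O9 is now bonded to C3, the former H9 is bonded to O1, and C3-O2 drops to a single bond, so both formal charges are gone. The chain now reads O9, C3, O2, O1, H9.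

For a chemist planning around this step, the drawing leaves the height of the climb and the timing of the hydrogen transfer open. Follow the path from the reactant end to the product end. Energies are given in electronic energy at B3LYP-D3(BJ)/def2-SVP in the gas phase, unless something else is named, and a barrier is counted from the complex of the two partners. Alongside that, the bond orders are of Wiberg's kind, in the IAO basis.

Look at the three drawn bonds, C3-O9, O1-H9 and O9-H9: at 25% of the stretch of the path in which the bonds change the electronic energy at B3LYP-D3(BJ)/def2-SVP in the gas phase is 2.7 kcal/mol above the complex of the two partners, with C3-O9 at 2.07 Å (bond order 0.30), O1-H9 at 1.61 Å (0.20), O9-H9 at 1.03 Å (0.68).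

Where on the path does the transition state lie? The transition state lies at 27% of the stretch of the path in which the bonds change. Judged by how far the bond changes have come, the transition state is early.

How high is the climb to it? The calculation finds a barrier in electronic energy above the complex of the two partners at B3LYP-D3(BJ)/def2-SVP in the gas phase that comes to 2.8 kcal/mol. Beside that stands a barrier in electronic energy above the complex of the two partners at ωB97M-V/def2-TZVP//B3LYP-D3(BJ)/def2-SVP in the gas phase that comes to 2.2 kcal/mol.

How do the two bonds at H9 compare at the transition state? At the transition state, O1-H9 and O9-H9 are about equally far along. Do O1-H9 and O9-H9 change together or one after the other? Along the path O1-H9 and O9-H9 change together. Where does each of them reach its midpoint? O1-H9 is half changed at 47% of the stretch of the path in which the bonds change, and O9-H9 is half changed at 48% of that stretch.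

Take C3-O9, O1-H9 and O9-H9 once more: at 74% of the stretch of the path in which the bonds change the electronic energy at B3LYP-D3(BJ)/def2-SVP in the gas phase is 25.2 kcal/mol below the complex of the two partners, with C3-O9 at 1.61 Å (bond order 0.84), O1-H9 at 0.99 Å (0.74), O9-H9 at 1.62 Å (0.13).

At 74% of that stretch the path is not yet at its end: the energy there lies 15.3 kcal/mol above the minimum at the product end of the path. The calculation gives a reaction energy in electronic energy between the minima at the two ends of the path at B3LYP-D3(BJ)/def2-SVP in the gas phase that comes to -40.5 kcal/mol.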